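`O=[C:9]1[C@H:5]2[CH:1]=[CH:10][C@@:4](c3ccccc3)([O:8]1)[C:3](Cl)=[CH:6]2`

A phenyl group on C4 and a chlorine atom on the neighbouring C3 are the substituents that the drawing places at the reacting atoms: `O=[C:9]1[C@H:5]2[CH:1]=[CH:10][C@@:4](c3ccccc3)([O:8]1)[C:3](Cl)=[CH:6]2>>O=[C:9]=[O:8].Cl[c:3]1[c:4](-c2ccccc2)[cH:10][cH:1][cH:5][cH:6]1`. The step drawn here, read from left to right, is a retro-Diels-Alder loss of carbon dioxide from the bicyclic adduct of a 2-pyrone and an alkyne.

The reactant `O=[C:9]1[O:8][C@:4]2(c3ccccc3)[CH:10]=[CH:1][C@H:5]1[CH:6]=[C:3]2Cl` has a bicyclic skeleton with two bridgehead carbons, C4 and C5, joined by three bridges of two atoms each. One bridge is the ester group, made up of O8 and C9, with a carbonyl oxygen on C9. Another bridge holds the double bond C1-C10, with one hydrogen on each of its carbons. The third holds the double bond C6-C3, with a hydrogen on C6 and the chlorine atom on C3. The two bridgeheads differ in what they carry. C4 bears no hydrogen: its four bonds go to O8, C10, C3 and the phenyl group. C5 bears one hydrogen, and its other three bonds go to C9, C1 and C6. Leave out the ester bridge and a carbocycle of six atoms remains, with two double bonds in it.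

Two bonds break in the step as drawn, C5-C9 and C4-O8, and these are the two bonds that tie the ester bridge to the bridgeheads. No bond is drawn as forming between atoms that were apart. O8-C9 rises to a double bond. C9 ends bonded to its two oxygen atoms alone, and the bridge departs as carbon dioxide, `O=C=O`. The carbocycle stays behind and becomes a benzene ring. C5-C1, C5-C6, C10-C4 and C4-C3, drawn single in the reactant, gain double-bond character as bonds of that ring, and C1-C10 and C6-C3, drawn double in the reactant, become bonds of the same ring. C1, C5, C6 and C10 each keep their one hydrogen. The phenyl group stays on C4 and the chlorine atom stays on C3, and the two substituents stand on adjacent ring carbons of the biphenyl `Clc1ccccc1-c1ccccc1`.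

The drawing settles which bonds change and leaves open how far each has gone at any point of the path. How far have C5-C9 and C4-O8 come at the saddle point, and where does that place stand among the steps of this class?

How far a bond has come means the share that it has made of its change in Wiberg bond order between the path's two ends; energies are electronic, at B3LYP-D3(BJ)/def2-SVP, in the gas phase, counted from the minimum at the reactant end of the path. The step has a barrier of 12.5 kcal/mol and a reaction energy of -55.3 kcal/mol. At the saddle point C5-C9 measures 1.70 Å (bond order 0.70) and C4-O8 measures 1.93 Å (bond order 0.45). On the mean the two breaking bonds have come 36% of their way at the saddle point; the 372 steps of its class computed alike show a median of 39%, eight of ten between 36% and 41%: this step lies at the lower edge of that span, within a point of its end. These steps split at their median reaction energy, -53.4 kcal/mol: the more downhill half has its saddle points at a median of 39%, the other half at 39%: within a point of each other: in this class the two halves do not part; this step is of the more downhill half. Three classes computed alike, in the order of their median reaction energies, each with that median and with the median of how far the bonds have come at its saddle points: this step's class, 372 steps: -53.4 kcal/mol, 39%; a [2,3]-sigmatropic rearrangement of an allylic sulfoxide or selenoxide (the Mislow-Evans type), 97 steps: -10.3 kcal/mol, 45%; a four-electron ring opening of a 1-azetine, 354 steps: -6.3 kcal/mol, 47%. Of every 100 steps of this step's class 0 have the bond in C5-C9's place further along at the saddle point, 83 the one in C4-O8's place, and in 17 the two are level or no call can be made; in this step C4-O8 is the further along. Within 3 points of the median of this step's class: there lie eight of ten or more of its steps, and so much a next step of the class has to allow for. At the more reliable ωB97M-V/def2-TZVP the median reaction energy for the [2,3]-sigmatropic rearrangement of an allylic sulfoxide or selenoxide would be about -1 kcal/mol in place of -10.3 kcal/mol. In solution an allylic sulfoxide is as a rule more stable than its sulfenate, so that rearrangement usually runs slightly uphill.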